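Reactant end of the path, nothing has started to change yet, so take the left side as drawn: `F[C:6]1=[C:4](Cl)[C@@H:1]2CC[C@H:3]1[C:7]2=[O:9]>>[O+:9]#[C-:7].F[C:6]1=[CH:3]CC[CH:1]=[C:4]1Cl`. As drawn, from left to right, this step is a cheletropic loss of carbon monoxide from a cyclic ketone to a diene.

Stay with the left side for a moment. Three links run between the two ring-junction carbons C1 and C3. One is C7 alone, the carbonyl carbon, with O9 on it. One is the alkene pair C4 and C6. The third is a pair of methylene carbons, which carry no label and appear on no list of changing bonds. Counting the drawn rings: C7 closes a five-membered ring through the alkene pair and another five-membered ring through the methylene pair, and the ring that leaves C7 out is six-membered.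

Now the groups. C6 bears fluorine and C4 bears chlorine, so both halogens sit on the alkene carbons. C1 and C3 each hold one hydrogen. C1 is bonded to the chlorine-bearing C4, and C3 to the fluorine-bearing C6, so the two ends of the carbonyl link differ as drawn. Worth keeping track of which is which.

Bookkeeping for the step. C3-C7 breaks and C1-C7 breaks, and these are the two bonds marked as breaking; no new bond appears between atoms that were unconnected. Both of them are bonds to C7, so C7 departs with O9 as the two-atom molecule carbon monoxide, `[C-:7]#[O+:9]`. C7-O9 goes from the double bond of the ketone to the triple bond drawn on the right, with a formal minus on C7 and a formal plus on O9.

What remains is the diene `F[C:6]1=[CH:3]CC[CH:1]=[C:4]1Cl`, a six-membered ring. C3-C6 rises to a double bond. C4-C1 rises to a double bond. C6-C4 drops to a single bond. So the old alkene pair ends up as the single bond between two new double bonds, still carrying fluorine and chlorine, while C1 and C3 each keep their hydrogen and the methylene pair stays as it was.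

How far along its path does the saddle point of this step lie, and where does that stand among the steps of its class?

Energies are electronic, at B3LYP-D3(BJ)/def2-SVP in the gas phase, counted from the minimum at the reactant end of the path; how far a bond has come means the share made of its change in Wiberg bond order between the path's two ends. 33.2 kcal/mol up to the saddle point, +4.9 kcal/mol from end to end of the path. The saddle point has C3-C7 at 2.14 Å (bond order 0.38) and C1-C7 at 2.04 Å (bond order 0.43). On the mean the two breaking bonds have come 56% of their way at the saddle point; the 333 steps of its class computed alike show a median of 58%, eight of ten between 56% and 60%: this step lies at the lower edge of that span, within a point of its end. These steps split at their median reaction energy, +28.4 kcal/mol: the less uphill half has its saddle points at a median of 57%, the other half at 58%: within a point of each other: in this class the two halves do not part; this step is of the less uphill half. The 87 classes computed alike, cut in three by their median reaction energies: in the most downhill third (-107.9 kcal/mol to -31.5 kcal/mol) the classes' saddle points lie at a median of 27%, in the middle third at 39%, in the third at the uphill end (-9.5 kcal/mol to +39.7 kcal/mol) at 51%; this step's class, at +28.4 kcal/mol, is of the last third; for related steps textbooks know this direction, the more downhill the earlier the saddle point, as the Hammond postulate. On a next step of this step's class allow for 2 points to either side of the class's median: eight of ten or more of its steps lie within that.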